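Which of the two ways of splitting the lactone `COC(OC)[C@:2]1(C(F)(F)F)[CH2:4][C:5](=O)[O:7]1` has the lower barrier, and how do the two transition states differ?

The lactone ring has four atoms. C2 is bonded to O7 and C4, and it carries a trifluoromethyl group and a dimethoxymethyl group. C4 is a methylene carbon with two hydrogens and no other substituent. C5 is the carbonyl carbon, joined to C4 and O7, with its second oxygen outside the ring.

Both paths begin from this same ring and break two of its bonds; they differ in which two. The loss of a ketene path is `COC(OC)[C@:2]1(C(F)(F)F)[CH2:4][C:5](=O)[O:7]1>>COC(OC)[C:2](C(F)(F)F)=[O:7].O=[C:5]=[CH2:4]`. Here C4-C2 and O7-C5 break, C2-O7 rises to a double bond in the ketone `COC(OC)C(=O)C(F)(F)F`, and C4-C5 rises to a double bond in ketene. The loss of carbon dioxide path is `COC(OC)[C@:2]1(C(F)(F)F)[CH2:4][C:5](=O)[O:7]1>>COC(OC)[C:2](C(F)(F)F)=[CH2:4].O=[C:5]=[O:7]`. Here C4-C5 and C2-O7 break, C4-C2 rises to a double bond in the alkene `C=C(C(OC)OC)C(F)(F)F`, and O7-C5 rises to a double bond in carbon dioxide.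

The forecaster reasoned that carbon dioxide would be an exceptionally stable fragment and that ketene would be far less stable. The forecaster argued that a ketone carbonyl beside the trifluoromethyl group would be weakened. The forecaster thought that both groups on C2 would penalise positive charge there and that decarboxylation would suffer more. The forecaster judged that this penalty would narrow the gap between the paths. The forecaster expected that the loss of carbon dioxide path would still have the lower barrier.

Barriers are counted from the reactant at its lowest located minimum; unless something else is named they are given in electronic energy, in the gas phase, at ωB97M-V/def2-TZVP//B3LYP-D3(BJ)/def2-SVP. On the order of the two barriers, the blind forecast that the loss of carbon dioxide path would have the lower barrier holds: the barrier in electronic energy above the reactant at its lowest located minimum at ωB97M-V/def2-TZVP//B3LYP-D3(BJ)/def2-SVP in the gas phase on the loss of carbon dioxide path, 47.6 kcal/mol, is lower than that on the loss of a ketene path, 54.3 kcal/mol. The blind forecast of 6.0 kcal/mol for the gap by which the loss of carbon dioxide path would lie below the other, both barriers taken in electronic energy above the reactant at its lowest located minimum at ωB97M-V/def2-TZVP//B3LYP-D3(BJ)/def2-SVP in the gas phase, came out 0.7 kcal/mol too small, which counts as a hit. In the calculation, the loss of carbon dioxide path is favoured over the loss of a ketene path, of the paths computed: the barrier in electronic energy above the reactant at its lowest located minimum at ωB97M-V/def2-TZVP//B3LYP-D3(BJ)/def2-SVP in the gas phase of the loss of a ketene path lies 6.7 kcal/mol above that of the loss of carbon dioxide path. Now the products: the reaction energy in electronic energy between the separate, relaxed molecules of the two sides at ωB97M-V/def2-TZVP//B3LYP-D3(BJ)/def2-SVP in the gas phase on the loss of a ketene path, 39.7 kcal/mol, is higher than that on the loss of carbon dioxide path, -8.1 kcal/mol. The geometry calculation gives a second pair of barriers: the barrier in electronic energy above the reactant at its lowest located minimum at B3LYP-D3(BJ)/def2-SVP in the gas phase on the loss of carbon dioxide path, 41.9 kcal/mol, is lower than that on the loss of a ketene path, 53.3 kcal/mol.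

What happens to the ring bonds at each transition state? By bond order is meant the Wiberg bond order in the IAO basis, by charge the IAO charge, at B3LYP-D3(BJ)/def2-SVP. In the calculation, the transition state is late in both paths. Two ring bonds are breaking on the loss of carbon dioxide path: C4-C5 stands at 46% of its change in bond order at the transition state of the loss of carbon dioxide path, and C2-O7 stands at 75% of its change in bond order. At the transition state of the loss of carbon dioxide path, C4-C5 is less advanced than C2-O7. Turning to the loss of a ketene path, C4-C2 stands at 42% of its change in bond order at the transition state of the loss of a ketene path, and O7-C5 stands at 86% of its change in bond order. At the transition state of the loss of a ketene path, C4-C2 is less advanced than O7-C5.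

The ring atoms come next, one at a time. At the carbon that carries both groups, the charge on C2 at the transition state of the loss of carbon dioxide path, 0.16 e, is more negative than that at the transition state of the loss of a ketene path, 0.27 e. For the methylene carbon, the charge on C4 at the transition state of the loss of a ketene path, -0.41 e, is more negative than that at the transition state of the loss of carbon dioxide path, -0.38 e. The carbonyl carbon gives a further pair: the charge on C5 at the transition state of the loss of carbon dioxide path, 0.61 e, is more positive than that at the transition state of the loss of a ketene path, 0.57 e. Then the ring oxygen: the charge on O7 at the transition state of the loss of carbon dioxide path, -0.50 e, is more positive than that at the transition state of the loss of a ketene path, -0.63 e.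

Does the charge on O7 at the transition state go along with the barrier here?

In this pair the lower barrier in electronic energy above the reactant at its lowest located minimum at ωB97M-V/def2-TZVP//B3LYP-D3(BJ)/def2-SVP in the gas phase goes with the less negative charge on O7 at the transition state.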